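`C[CH2:6][OH:3].FC(F)(F)[C:1](C1OCCO1)=[O:9]`

Which groups sit on the reacting atoms? The ketone carbon C1 carries a trifluoromethyl group and one other group, and ethanol offers H6 on C6 and H3 on O3: `C[CH2:6][OH:3].FC(F)(F)[C:1](C1OCCO1)=[O:9]>>C[CH:6]=[O:3].FC(F)(F)[C@H:1](C1OCCO1)[OH:9]`. In the 1,3-dioxolan-2-yl member that other group is a five-membered ring, and both ring oxygens sit on the ring carbon that carries the ketone. The acetoxymethyl member starts from `CC(=O)OC[C:1](=[O:9])C(F)(F)F`, where a methylene stands on C1 and an ester oxygen stands on that methylene.

Where does the change sit? H6-C1 forms and H3-O9 forms, while H6-C6 and O3-H3 break, all in the same step. The group that varies stands directly on C1, an atom that gains a bond.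

What should this group do to the barrier? The forecaster reasoned that the barrier would depend mainly on how electrophilic C1 was. It reasoned that two oxygens on the atom next to C1 would withdraw electron density through a single bond and make C1 readier to take a hydride. The forecaster thought the one oxygen of the acetoxymethyl group would pull only weakly across the methylene. It expected the ketone of the dioxolanyl member to be the more destabilized relative to its alcohol. The forecaster expected that member to have the lower barrier and named a size for the gap.

The level is ωB97M-V/def2-TZVP//B3LYP-D3(BJ)/def2-SVP in the gas phase, the energies are given in electronic energy and a barrier is counted from the separated molecules, unless something else is named. As to the two members, the blind forecast that the 1,3-dioxolan-2-yl member would have the lower barrier holds: the barrier in electronic energy above the separated molecules at ωB97M-V/def2-TZVP//B3LYP-D3(BJ)/def2-SVP in the gas phase for the 1,3-dioxolan-2-yl member, 20.1 kcal/mol, is lower than that for the acetoxymethyl member, 23.9 kcal/mol. The blind forecast of 1.5 kcal/mol for the gap by which the 1,3-dioxolan-2-yl member would lie below the other, both barriers taken in electronic energy above the separated molecules at ωB97M-V/def2-TZVP//B3LYP-D3(BJ)/def2-SVP in the gas phase, came out 2.3 kcal/mol too small. Set side by side, the barrier in electronic energy above the separated molecules at ωB97M-V/def2-TZVP//B3LYP-D3(BJ)/def2-SVP in the gas phase of the acetoxymethyl member lies 3.8 kcal/mol above that of the 1,3-dioxolan-2-yl member.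

What do the two transition states look like? By bond order is meant the Wiberg bond order in the IAO basis, by charge the IAO charge, at B3LYP-D3(BJ)/def2-SVP. The group stands on C1, and H6 is the hydrogen that ends on that atom. At the transition state of the 1,3-dioxolan-2-yl member, H6-C6 and H6-C1 are about equally far along, and H6-C6 and H6-C1 are about equally far along at the transition state of the acetoxymethyl member. The other hydrogen, H3, passes from O3 to O9. Here H3-O9 and O3-H3 are about equally far along at the transition state of the 1,3-dioxolan-2-yl member, and at the transition state of the acetoxymethyl member, H3-O9 and O3-H3 are about equally far along. On the position along the path, the transition state is central in both members. The two members are about the same in the mean share of their change in bond order that the four forming and breaking bonds have made, the charge on H6, the charge on C6, the charge on O3, the charge on H3, the charge on O9 and the synchronicity, all at the transition state.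

What of C1 itself, the atom that carries the group? On this atom, the charge on C1 at the transition state of the acetoxymethyl member, 0.20 e, is more positive than that at the transition state of the 1,3-dioxolan-2-yl member, 0.17 e.

Where does the step end? The reaction energy in electronic energy between the separate, relaxed molecules of the two sides at ωB97M-V/def2-TZVP//B3LYP-D3(BJ)/def2-SVP in the gas phase for the acetoxymethyl member, -9.8 kcal/mol, is higher than that for the 1,3-dioxolan-2-yl member, -12.3 kcal/mol.

One pair of barriers remains: the barrier in electronic energy above the separated molecules at B3LYP-D3(BJ)/def2-SVP in the gas phase for the 1,3-dioxolan-2-yl member, 10.0 kcal/mol, is lower than that for the acetoxymethyl member, 13.2 kcal/mol.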